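Let us put the reaction on the board: `FC(F)(F)[C:5]([CH:8]=[CH2:9])=[CH2:1].Fc1cccc(C[CH:2]=[O:4])c1>>Fc1cccc(C[C@H:2]2[CH2:9][CH:8]=[C:5](C(F)(F)F)[CH2:1][O:4]2)c1`. Reading the drawing, we see a diene whose two ends, C1 and C9, are plain methylene carbons, and the trifluoromethyl group stands on C5, the inner carbon bonded to C1 and to C8. The aldehyde `[O:4]=[CH:2]Cc1cccc(F)c1` carries a hydrogen and a fluorobenzyl group on C2. Two bonds form, C9-C2 and C1-O4, and a ring of six atoms closes. In the same step C8-C5 rises to a double bond and C1-C5, C8-C9 and C2-O4 drop to single bonds. Our one change sits on C5: the methyl member starts from `[CH2:9]=[CH:8][C:5](=[CH2:1])C`, with a methyl group in place of the trifluoromethyl group. C5 forms no new bond; it stands next to C1, an atom that forms one.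

What should that change do? The forecaster reasoned that the aldehyde would draw electron density out of the diene. It reasoned that a richer diene should then react with a lower barrier. The forecaster expected the methyl group to push density into the diene and to steady the positive charge building over C8, C5 and C1. It expected the trifluoromethyl group to do the opposite on both counts. The forecaster argued that C1 sat right beside the substituent, so the effect should be felt strongly there. It concluded that the methyl member would have the lower barrier, and it guessed a figure for the gap between the two.

The setting, unless another is named: electronic energy, ωB97M-V/def2-TZVP//B3LYP-D3(BJ)/def2-SVP, the gas phase, with a barrier measured from the separated molecules. The blind forecast that the methyl member would have the lower barrier does not hold: the barrier in electronic energy above the separated molecules at ωB97M-V/def2-TZVP//B3LYP-D3(BJ)/def2-SVP in the gas phase for the methyl member, 24.6 kcal/mol, is higher than that for the trifluoromethyl member, 21.5 kcal/mol. On the gap itself, the blind forecast of 3.5 kcal/mol for the gap by which the methyl member would lie below the other, both barriers taken in electronic energy above the separated molecules at ωB97M-V/def2-TZVP//B3LYP-D3(BJ)/def2-SVP in the gas phase, came out 6.6 kcal/mol too large. Read across the pair, the barrier in electronic energy above the separated molecules at ωB97M-V/def2-TZVP//B3LYP-D3(BJ)/def2-SVP in the gas phase of the trifluoromethyl member lies 3.1 kcal/mol below that of the methyl member.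

Now we go to the saddle points and take the bonds one at a time. By bond order is meant the Wiberg bond order in the IAO basis, at B3LYP-D3(BJ)/def2-SVP. The substituent stands next to C1. The bond to ask about next is C1-O4. In the optimised structures, C1-O4 at the transition state of the trifluoromethyl member, 1.96 Å, is shorter than that bond at the transition state of the methyl member, 2.08 Å. How far has that bond come? The share of its change in bond order that C1-O4 has made at the transition state of the methyl member, 34%, is smaller than that at the transition state of the trifluoromethyl member, 41%.

Now the other end of the diene, C9, and its bond to C2. C9-C2 at the transition state of the trifluoromethyl member, 2.07 Å, is longer than that bond at the transition state of the methyl member, 2.03 Å. For its bond order, the share of its change in bond order that C9-C2 has made at the transition state of the methyl member, 48%, and that at the transition state of the trifluoromethyl member, 45%, are about the same. Stepping back to the place of the saddle point on the path, the transition state is central in both members.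

Where does the step end? The reaction energy in electronic energy between the separate, relaxed molecules of the two sides at ωB97M-V/def2-TZVP//B3LYP-D3(BJ)/def2-SVP in the gas phase for the trifluoromethyl member, -31.2 kcal/mol, is lower than that for the methyl member, -29.1 kcal/mol. Another pair of barriers belongs on the board: the barrier in electronic energy above the separated molecules at B3LYP-D3(BJ)/def2-SVP in the gas phase for the trifluoromethyl member, 14.9 kcal/mol, is lower than that for the methyl member, 16.7 kcal/mol.

And does the C1-O4 distance at the transition state go along with the barrier?

In this pair the lower barrier in electronic energy above the separated molecules at ωB97M-V/def2-TZVP//B3LYP-D3(BJ)/def2-SVP in the gas phase goes with the shorter C1-O4 distance at the transition state.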